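`[H]/N=[C:1](/ON)[C:8](=[O:6])[NH:4]N`

What sits at the reacting atoms as drawn? C1 carries an imino group, with its hydrogen on nitrogen, and an aminooxy group attached through oxygen. Its remaining neighbour is C8, a carbonyl carbon doubly bonded to O6. The other neighbour of C8 is N4, which bears one hydrogen and an amino group. The reactant is an open chain with no ring as drawn. The reaction reads `[H]/N=[C:1](/ON)[C:8](=[O:6])[NH:4]N>>[O+:6]#[C-:8].[H]/N=[C:1](/ON)[NH:4]N`.

The steps classed with this one are steps that start from one molecule, taken from a public data set and computed anew; they share one pattern of bonds with it: a carbon-nitrogen bond forms, a carbon-carbon bond breaks, a carbon-nitrogen bond breaks and a carbon-oxygen double bond becomes a triple bond. The sorting looks at the changing bonds and at which of them share an atom, at nothing beyond in the molecule; the members hold up to 10 non-hydrogen atoms.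

Which bonds change between the labelled atoms? N4-C1 forms. C8-C1 breaks, and N4-C8 breaks. C8-O6 rises from a double to a triple bond.

Which atoms make up the ring at the saddle point? C1, C8 and N4 form a three-membered ring there, and O6 lies outside it.

What is new in the products? One molecule has become two. C8 and O6 now stand alone as carbon monoxide, with a formal negative charge on C8 and a formal positive charge on O6. In the other product, C1 bears N4 in the place that C8 held.

Both barriers count from the minimum at the reactant end of the path, at B3LYP-D3(BJ)/def2-SVP in the gas phase, with geometries and harmonic frequencies of that level; in this class one molecule passes through the saddle point. To the electronic barrier is added the change in zero-point energy, the energy that a molecule's vibrations keep even at absolute zero. With zero-point energy the barrier of this step reads 86.6 kcal/mol, in electronic energy 90.3 kcal/mol: they differ by the correction, -3.7 kcal/mol. Among 61 steps of this class the correction runs from -3.6 kcal/mol to -2.3 kcal/mol in four cases of five, with -3.0 kcal/mol as its median; the step told here lies under that range. An estimate for a further step of the class: its electronic barrier with 3.0 kcal/mol taken off, give or take 0.7 kcal/mol; at least four counted steps in five bear that out. What the median correction gives here, 87.3 kcal/mol, misses the computed 86.6 kcal/mol by 0.7 kcal/mol: inside the margin; the margin is the longer of that range's two sides from the median, so a step beyond the end nearer the median can still lie inside it.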